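I start at the reactant end of the path, with two separate partners. The reaction as drawn is `CC[N+:1](=[CH2:4])[O-:5].O=[N+]([O-])[C:6]1=[CH:7]CCC1>>CC[N:1]1[CH2:4][C@:6]2([N+](=O)[O-])CCC[C@@H:7]2[O:5]1`. As drawn, from left to right, this step is a 1,3-dipolar cycloaddition of a nitrone to an alkene. The ring that holds the reacting double bond sits under the dipole's middle atom, and the group on that ring's reacting carbon points away from that atom. Bond orders are Wiberg bond orders in the IAO basis.

I take the dipole apart now. Its three atoms are C4, N1 and O5. C4 is a methylene carbon with two hydrogens. N1 is the middle atom and carries the ethyl group. It is double-bonded to C4 and single-bonded to O5. O5 is the terminal oxygen and has no other neighbour.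

Next comes the other partner, `O=[N+]([O-])[C:6]1=[CH:7]CCC1`. It is a carbon ring of five atoms. Its double bond is C6-C7. C6 carries the nitro group and no hydrogen. C7 carries one hydrogen and is joined to a ring methylene.

Now I match the ends. In the drawn product, C4 is bonded to C6 and O5 is bonded to C7. Two bonds form: C4-C6 and O5-C7. C4-N1 drops to a single bond. C6-C7 drops to a single bond. The new ring holds N1, C4, C6, C7 and O5. It shares C6-C7 with the carbon ring. C6 has four neighbours in the drawn product: C4, C7, the nitrogen of the nitro group and a ring carbon. C7 has O5, C6, a ring carbon and its hydrogen. Both are drawn as stereocentres.

Energies next. What follows is electronic energy at B3LYP-D3(BJ)/def2-SVP in the gas phase, with each barrier counted from the complex of the two partners, wherever nothing else is named.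

I watch C4-C6 and O5-C7 on the path. Once 26% of the stretch of the path in which the bonds change lies behind, the electronic energy at B3LYP-D3(BJ)/def2-SVP in the gas phase has come to 7.9 kcal/mol above the complex of the two partners; C4-C6 measures 2.57 Å (bond order 0.11), O5-C7 measures 2.14 Å (0.22).

Where does the transition state lie? The transition state comes at 51% of the stretch of the path in which the bonds change.

How high is the barrier? The calculation gives a barrier that comes to 12.0 kcal/mol in electronic energy above the complex of the two partners at B3LYP-D3(BJ)/def2-SVP in the gas phase. Beside it stands a barrier that comes to 14.7 kcal/mol in electronic energy above the complex of the two partners at ωB97M-V/def2-TZVP//B3LYP-D3(BJ)/def2-SVP in the gas phase.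

What do the forming bonds show in bond order at the transition state? At the transition state the two forming bonds stand, on average, at 41% of their change in bond order; under 40% counts as early and over 60% as late, so it is central; the per cent of the stretch measures something else, the place on the way. The path has a single stage.

I turn back to C4-C6 and O5-C7 once more. Once 99% of the stretch of the path in which the bonds change lies behind, the electronic energy at B3LYP-D3(BJ)/def2-SVP in the gas phase has come to 13.1 kcal/mol below the complex of the two partners; C4-C6 measures 1.67 Å (bond order 0.88), O5-C7 measures 1.47 Å (0.91).

The point at 99% of that stretch is not the path's end: its energy stands 6.4 kcal/mol above the minimum at the product end of the path. For the step I get a reaction energy that comes to -19.5 kcal/mol in electronic energy between the minima at the two ends of the path at B3LYP-D3(BJ)/def2-SVP in the gas phase.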